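`C/[CH:7]=[CH:9]\[CH:5]=[O:4].CCO[CH:6]=[C:3](C)C`

The ring to hold on to: at the saddle point the reacting atoms C7, C9, C5, O4, C6 and C3 form a ring of six atoms, in the step `C/[CH:7]=[CH:9]\[CH:5]=[O:4].CCO[CH:6]=[C:3](C)C>>CCO[C@@H:6]1[O:4][CH:5]=[CH:9][C@H:7](C)[C:3]1(C)C`. As drawn, from left to right, this step is a hetero-Diels-Alder reaction of a heterodiene with an alkene. The transition state is exo, with ethoxy as the reference group.

Reading the structures: the first molecule is a chain of four atoms. O4 is double-bonded to C5, C5 is joined to C9, C9 is double-bonded to C7, and C7 carries a methyl group. In the second molecule C6 is double-bonded to C3. C6 carries the ethoxy group and C3 carries two methyl groups. Two bonds form, C7-C3 and O4-C6. C5-O4, C7-C9 and C3-C6 each drop to a single bond, and C9-C5 rises to a double bond.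

The saddle point and the minima on both sides were optimised at B3LYP-D3(BJ)/def2-SVP in gas phase. Every other level here is a single point on those geometries. Three questions for these notes. How high is the saddle point at the level that found it? What does each other level give for the same structures? How far does each number lie from the geometry's own?

For the energies, what follows is electronic energy at B3LYP-D3(BJ)/def2-SVP in the gas phase, with each barrier counted from the separated molecules, wherever nothing else is named. The reference number is a barrier of 14.7 kcal/mol at B3LYP-D3(BJ)/def2-SVP in the gas phase, in electronic energy, above the separated molecules. I take the others one basis set after another. The single point that keeps the basis set of the optimisation has a barrier of 13.2 kcal/mol at PBE0-D3(BJ)/def2-SVP//B3LYP-D3(BJ)/def2-SVP in the gas phase, in electronic energy, above the separated molecules. With the next basis set comes a barrier of 20.2 kcal/mol at M06-2X/def2-TZVP//B3LYP-D3(BJ)/def2-SVP in the gas phase, in electronic energy, above the separated molecules. On that same basis set, the following single point has a barrier of 20.2 kcal/mol at ωB97M-V/def2-TZVP//B3LYP-D3(BJ)/def2-SVP in the gas phase, in electronic energy, above the separated molecules. The remaining one brings a barrier of 19.3 kcal/mol at ωB97X-D/6-311+G(d,p)//B3LYP-D3(BJ)/def2-SVP in the gas phase, in electronic energy, above the separated molecules.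

Now the other end of the path, in the same order. The reference is a -32.1 kcal/mol reaction energy at B3LYP-D3(BJ)/def2-SVP in the gas phase, in electronic energy, between the separate, relaxed molecules of the two sides. Then comes a -40.6 kcal/mol reaction energy at PBE0-D3(BJ)/def2-SVP//B3LYP-D3(BJ)/def2-SVP in the gas phase, in electronic energy, between the separate, relaxed molecules of the two sides. Next in line is a -35.6 kcal/mol reaction energy at M06-2X/def2-TZVP//B3LYP-D3(BJ)/def2-SVP in the gas phase, in electronic energy, between the separate, relaxed molecules of the two sides. After it stands a -35.5 kcal/mol reaction energy at ωB97M-V/def2-TZVP//B3LYP-D3(BJ)/def2-SVP in the gas phase, in electronic energy, between the separate, relaxed molecules of the two sides. The list closes with a -33.6 kcal/mol reaction energy at ωB97X-D/6-311+G(d,p)//B3LYP-D3(BJ)/def2-SVP in the gas phase, in electronic energy, between the separate, relaxed molecules of the two sides.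

Back to the saddle point, for the shifts against the geometry's own level, again in the same order. For the single point on the shared basis set, from B3LYP-D3(BJ)/def2-SVP to PBE0-D3(BJ)/def2-SVP//B3LYP-D3(BJ)/def2-SVP the barrier, counted from the separated molecules, falls by 1.5 kcal/mol; both barriers are in electronic energy in the gas phase. Turning to the next basis set, from B3LYP-D3(BJ)/def2-SVP to M06-2X/def2-TZVP//B3LYP-D3(BJ)/def2-SVP the barrier, counted from the separated molecules, rises by 5.5 kcal/mol; both barriers are in electronic energy in the gas phase. On that same basis set, from B3LYP-D3(BJ)/def2-SVP to ωB97M-V/def2-TZVP//B3LYP-D3(BJ)/def2-SVP the barrier, counted from the separated molecules, rises by 5.5 kcal/mol; both barriers are in electronic energy in the gas phase. For the remaining level, from B3LYP-D3(BJ)/def2-SVP to ωB97X-D/6-311+G(d,p)//B3LYP-D3(BJ)/def2-SVP the barrier, counted from the separated molecules, rises by 4.6 kcal/mol; both barriers are in electronic energy in the gas phase.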